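`C[C@@H](SC[C:5](c1c[nH]c2ccccc12)=[O:2])c1ccccc1.[RuH:6]<-1<-2<-3<-4<-56(<-[cH]7[cH]1[c]2([cH]5[cH]4[c]37C)C(C)C)<-[NH2:1]CC[N]6S(c1ccc(C)cc1)(=O)=O`

Both sides of this step keep the ring on Ru6, the two nitrogens of the chelate on Ru6, the sulfur chain on C5 and the fused ring system on C5. Here it is: `C[C@@H](SC[C:5](c1c[nH]c2ccccc12)=[O:2])c1ccccc1.[RuH:6]<-1<-2<-3<-4<-56(<-[cH]7[cH]1[c]2([cH]5[cH]4[c]37C)C(C)C)<-[NH2:1]CC[N]6S(c1ccc(C)cc1)(=O)=O>>C[C@@H](SC[C@H:5](c1c[nH]c2ccccc12)[OH:2])c1ccccc1.[Ru:6]<-1<-2<-3<-4<-56([N](CC[NH:1]6)S(c6ccc(C)cc6)(=O)=O)<-[cH]6[cH]5[c]4([cH]1[cH]3[c]26C(C)C)C`. What is going on here, you ask?

What happens here is the reduction of a carbonyl group by a ruthenium hydride and the amine bound beside it. In the starting complex Ru6 carries cymene and a tosylated ethylenediamine. Ru6 also holds H6, N1 holds H1, and C5 carries O2 as a ketone. Behind the geometries and energies stands a neural network potential named OrbMol v2. As the drawing has it, C5-H6 and O2-H1 form while Ru6-H6 and N1-H1 break. Read that as a ketone turning into a secondary alcohol, with C5 becoming a stereocentre and Ru6 left in its amido form. The two drawn molecules make up a single complex at the start and at the end. In the arrangement computed, the aromatic ring on C5 points away from the ring ligand of Ru6.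

The forecaster saw the drawing, the kind of step, the method and a note on the starting form, but no number. The forecaster reasoned that the soft, electron-rich hydride on Ru6 stayed active, tempered only a little by the sulfonyl group, and that H1 on N1 remained acidic enough to hold O2 by a hydrogen bond from the start. It expected a concerted, asynchronous step, with H6 reaching C5 first and H1 following to O2 late, possibly beyond the saddle point. It judged the carbonyl the key feature: the ring nitrogen of the fused system pushed electrons through to O2 and made C5 a poor electrophile, and the neighbouring thioether carbon could not offset that. It reasoned that losing this donation raised the barrier above that of a simple aryl ketone and moved the saddle point later. It added a little more for the aromatic ring on C5, which gained no attractive contact with the ring ligand, and allowed the flexible thioether arm only a small return from dispersion. It expected an uphill step, as the amido fragment in the gas phase left the metal short of a ligand and the conjugation was lost, with only partial recovery from the contact between the alcohol and the nitrogen.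

OrbMol v2 approximates ωB97M-V/def2-TZVPD; a small network trained at this level on similar steps corrected the electronic energies. Electronic energies include no zero-point energy, and a hydrogen moves in this step. Counting starts at the starting minimum, in gas-phase electronic energy. The path climbs to a saddle point 21.9 kcal/mol above the start. One conformer and arrangement of the partners was followed, and a lower one may exist. For the barrier the guess stood at 13.0 kcal/mol, 8.9 kcal/mol too low. The second minimum sits 7.3 kcal/mol above the first. On end minus start the forecaster named 7.0 kcal/mol, which is 0.3 kcal/mol too low. That leaves 14.6 kcal/mol for the reverse step.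

Now look at the geometry. The hydride still bridges metal and carbon at the saddle point, nearer to carbon, while the proton is on the move. C5-H6 comes to 1.26 Å at the saddle point, and Ru6-H6 is 1.89 Å at the transition state. The guess for C5-H6 in the transition structure, 1.50 Å, lay 0.24 Å too long, and on Ru6-H6 in the transition state the forecaster said 1.77 Å, which is 0.12 Å too short. At the transition state O2-H1 reads 1.42 Å, and at the saddle point N1-H1 reads 1.12 Å. Ru6-N1 is 2.10 Å in the transition structure, and O2-C5 is 1.32 Å at the transition state. The angle Ru6-H6-C5 measures 152° at the saddle, and at the saddle point the angle N1-H1-O2 comes to 166°. No bond lengths are given for the start and the end, as too few were checked. The path runs through to the alcohol, and it is less sure that no ion pair, with the hydride alone moved, lies on the way behind a saddle point of its own. The other steps of the cycle were not computed.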